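One diazo compound meets two terminal alkynes, drawn here for the 3-furyl member: `C=C[C:6](C(=O)OC)=[N+:1]=[N-:9].c1cc(C[C:5]#[CH:3])co1>>C=C[C@:6]1(C(=O)OC)[N:1]=[N:9][C:5](Cc2ccoc2)=[CH:3]1`. The diazo carbon C6 carries a vinyl group and the ester group, and N9 is the terminal nitrogen. In the alkyne `[CH:3]#[C:5]Cc1ccoc1`, C3 bears hydrogen and C5 bears a methylene group, and that methylene carries the 3-furyl ring. The methoxymethyl member has the alkyne `[CH:3]#[C:5]CCOC`, where the same methylene carries a methoxymethyl group. C6-C3 and N9-C5 form, so a five-membered ring closes. The varied group therefore sits further off: the methylene stands between it and C5, the atom that gains a bond.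

From the structures one would expect neither group to act on the triple bond through conjugation. The forecaster reasoned that any effect would be inductive and would pass through the saturated carbon. The forecaster thought that the furan ring would pull weakly and leave less electron density on C5 and C3. With the diazo compound as the electrophilic partner, a less electron-rich alkyne should react slightly more slowly. The chain of the methoxymethyl member should act almost as a plain alkyl group and make that alkyne marginally the better donor. The forecaster expected the two barriers to be about the same, with a slight edge to the methoxymethyl member.

The level is ωB97M-V/def2-TZVP//B3LYP-D3(BJ)/def2-SVP in the gas phase, the energies are given in electronic energy and a barrier is counted from the separated molecules, unless something else is named. The blind forecast that the two barriers would come out about the same does not hold: the barrier in electronic energy above the separated molecules at ωB97M-V/def2-TZVP//B3LYP-D3(BJ)/def2-SVP in the gas phase for the 3-furyl member, 19.5 kcal/mol, is lower than that for the methoxymethyl member, 21.2 kcal/mol. On the size of the gap, the blind forecast of 0.4 kcal/mol for the gap between the two barriers in electronic energy above the separated molecules at ωB97M-V/def2-TZVP//B3LYP-D3(BJ)/def2-SVP in the gas phase came out 1.3 kcal/mol too small. In the calculation, the barrier in electronic energy above the separated molecules at ωB97M-V/def2-TZVP//B3LYP-D3(BJ)/def2-SVP in the gas phase of the 3-furyl member lies 1.7 kcal/mol below that of the methoxymethyl member.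

N9-C5 closes at C5, the atom beside the methylene. N9-C5 at the transition state of the 3-furyl member, 2.16 Å, is shorter than that bond at the transition state of the methoxymethyl member, 2.20 Å. The other new bond, C6-C3, closes at the terminal alkyne carbon. The 3-furyl member shows lengths of 2.23 Å for C6-C3 and 2.16 Å for N9-C5 at the transition state of the 3-furyl member, and the methoxymethyl member shows lengths of 2.22 Å for C6-C3 and 2.20 Å for N9-C5 at the transition state of the methoxymethyl member. The bond orders are of Wiberg's kind, in the IAO basis, at B3LYP-D3(BJ)/def2-SVP. In these terms, the two members are about the same in the C6-C3 distance, the mean share of their change in bond order that the two forming bonds have made and the synchronicity, all at the transition state. As for the position on the path, the transition state is early in both members.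

The ring closes to `C=C[C@@]1(C(=O)OC)C=C(Cc2ccoc2)N=N1` in the 3-furyl member and to `C=C[C@@]1(C(=O)OC)C=C(CCOC)N=N1` in the methoxymethyl member. At the end of the path, the reaction energy in electronic energy between the separate, relaxed molecules of the two sides at ωB97M-V/def2-TZVP//B3LYP-D3(BJ)/def2-SVP in the gas phase for the 3-furyl member, -45.0 kcal/mol, is lower than that for the methoxymethyl member, -42.3 kcal/mol. Finally, the barrier in electronic energy above the separated molecules at B3LYP-D3(BJ)/def2-SVP in the gas phase for the methoxymethyl member, 16.1 kcal/mol, and that for the 3-furyl member, 15.1 kcal/mol, are about the same.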